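`CC[C:1](=[O:3])[SiH:4](C)C`

An ethyl group stands on C1, and two methyl groups and a hydrogen stand on Si4, in the step drawn as `CC[C:1](=[O:3])[SiH:4](C)C>>CC[C:1][O:3][SiH:4](C)C`. The step drawn here, read from left to right, is a 1,2-shift of silicon from carbon to oxygen in an acylsilane. On the left is the single molecule `CC[C:1](=[O:3])[SiH:4](C)C`, in which C1 is a carbonyl carbon, double-bonded to O3 and singly bonded to Si4, while O3 carries no bond to silicon. On the right is the single molecule `CC[C:1][O:3][SiH:4](C)C`, a carbene with a siloxy group, in which C1 is drawn with two bonds and no hydrogen. The new bond on the product side is Si4-O3, which forms. Si4-C1 breaks and is absent from the product. C1-O3 drops to a single bond. O3, a terminal atom of the carbonyl group on the left, is the link between C1 and Si4 on the right, with a single bond to each. Neither structure carries a formal charge. The class is one in which one molecule becomes another; both reaction energies are taken between the reactant and the product, each at its lowest located minimum, the reactant side's energy being taken off the product side's; the geometries, the harmonic frequencies and the energies all come from one level, B3LYP-D3(BJ)/def2-SVP in the gas phase. The correction of this step is -0.9 kcal/mol: its reaction energy is 32.7 kcal/mol in electronic energy and 31.8 kcal/mol with zero-point energy. Every vibration keeps some energy even at absolute zero, its zero-point energy; as many molecules leave as entered, and what changes is how stiff the vibrations are. Taking every class together, over 14,077 computed steps in which one molecule becomes another, none larger than 26 non-hydrogen atoms, the corrections centre on a median of 0.0 kcal/mol, with four in five between -0.9 kcal/mol and +1.8 kcal/mol; a step of an unknown class can go by its electronic reaction energy alone, give or take 1.8 kcal/mol. Narrowed to this class (105 counted steps) the median correction is -0.7 kcal/mol and four in five fall between -0.9 kcal/mol and -0.3 kcal/mol; the step told here stands at the lower end of that range. The class's rule gives a further step's reaction energy with zero-point energy as its electronic reaction energy less 0.7 kcal/mol, give or take 0.4 kcal/mol, that range's farthest reach from its median; neither margin says how accurate a reaction energy is at this level: each measures the spread of the correction. Worked on this step, the rule by the count of molecules keeps 32.7 kcal/mol; computed: 31.8 kcal/mol; 0.9 kcal/mol apart, inside the count's margin of 1.8 kcal/mol. The class's rule yields 32.7 kcal/mol less 0.7 kcal/mol, that is 32.0 kcal/mol, and leaves 0.2 kcal/mol to the computed 31.8 kcal/mol: inside the class's margin of 0.4 kcal/mol; of the two the class's rule lands nearer.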